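`CC(=O)[CH:6]=[N+:7]=[N-:9].CS[C:4](C)=[CH2:8]`

Five atoms share the work at the saddle point: C6, N7 and N9 of `CC(=O)[CH:6]=[N+:7]=[N-:9]`, and C4 and C8 of `CS[C:4](C)=[CH2:8]`. The reacting atoms form a ring of five there, and the acetyl carbonyl group is s-cis to the C6-N7 bond.

Which bonds have to change? C6 carries the acetyl group and is joined to N7, which is joined to the terminal N9. C4 carries a methyl group and the methylthio group, and is joined by a double bond to the methylene carbon C8. In the product `CS[C@@:4]1(C)[C@H:6](C(C)=O)[N:7]=[N:9][CH2:8]1` two bonds are new. C6-C4 forms, and N9-C8 forms. C6-N7 drops to a single bond. C4-C8 drops to a single bond as well. The formal charges drawn on N7 and N9 in the diazo compound are gone in the product.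

From where is the climb counted, and with which method were the structures found? By the convention used throughout, barriers are counted from the separated molecules; unless something else is named they are given in electronic energy, in the gas phase, at B3LYP-D3(BJ)/def2-SVP.

How high is the saddle point at the level that produced the geometries? The computed answer is a 16.8 kcal/mol barrier in electronic energy above the separated molecules at B3LYP-D3(BJ)/def2-SVP in the gas phase. What does ring closure give back? For the cycloadduct the calculation finds a reaction energy of -24.0 kcal/mol in electronic energy between the separate, relaxed molecules of the two sides at B3LYP-D3(BJ)/def2-SVP in the gas phase.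

What does the number become when the same basis set is kept and the level is named without the D3(BJ) term? A single point on each of the optimised structures yields a 26.9 kcal/mol barrier in electronic energy above the separated molecules at B3LYP/def2-SVP//B3LYP-D3(BJ)/def2-SVP in the gas phase. For the difference, set against B3LYP-D3(BJ)/def2-SVP, B3LYP/def2-SVP//B3LYP-D3(BJ)/def2-SVP raises the barrier, counted from the separated molecules, by 10.1 kcal/mol, both in electronic energy in the gas phase. The product side comes out with a reaction energy of -14.5 kcal/mol in electronic energy between the separate, relaxed molecules of the two sides at B3LYP/def2-SVP//B3LYP-D3(BJ)/def2-SVP in the gas phase.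

And what if the D3(BJ) term stays in the name while the other basis set is taken? Single points of this kind lead to a 15.7 kcal/mol barrier in electronic energy above the separated molecules at B3LYP-D3(BJ)/6-31G(d)//B3LYP-D3(BJ)/def2-SVP in the gas phase. The energy of the whole step is then a reaction energy of -26.7 kcal/mol in electronic energy between the separate, relaxed molecules of the two sides at B3LYP-D3(BJ)/6-31G(d)//B3LYP-D3(BJ)/def2-SVP in the gas phase. As for the distance from the geometry's own level, set against B3LYP-D3(BJ)/def2-SVP, B3LYP-D3(BJ)/6-31G(d)//B3LYP-D3(BJ)/def2-SVP lowers the barrier, counted from the separated molecules, by 1.2 kcal/mol, both in electronic energy in the gas phase.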